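The bonds to be made in `[cH:3]1[cH:7][n:11][n:1][cH:4][n:2]1.C1CC([CH:5]=[CH2:10])C1>>C1CC([C@@H:5]2[C@H:7]3[CH:3]=[N:2][C@H:4]([N:1]=[N:11]3)[CH2:10]2)C1` are C7-C5 and C4-C10, and the step breaks none outright.

As drawn, from left to right, this step is a Diels-Alder reaction of an azine with an alkene or allene.

What are the two molecules on the left? `[cH:3]1[cH:7][n:11][n:1][cH:4][n:2]1` is a triazine, a six-membered ring that runs C3, C7, N11, N1, C4, N2, with three carbons and three nitrogens. `[CH2:10]=[CH:5]C1CCC1` is vinylcyclobutane, a four-membered carbon ring carrying a vinyl group whose double bond is C5-C10.

Which atoms take up the new bonds? C7 and C4 stand opposite each other in the triazine ring, and each carries one hydrogen. C5 is the vinyl carbon with the cyclobutyl group and one hydrogen, and it joins C7. C10 is the methylene end, and it joins C4.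

What stands on the right? `[CH:3]1=[N:2][C@H:4]2[CH2:10][C@H:5](C3CCC3)[C@@H:7]1[N:11]=[N:1]2` is a single molecule, a bicycle with C7 and C4 as its bridgeheads. Three bridges of two atoms each link them: C3-N2, N11-N1 and C5-C10. Three six-membered rings share these bridgeheads, and C4, C5 and C7 are stereocentres as drawn.

Which bonds of the reactants change their order? C5-C10, C3-C7, C7-N11, N1-C4 and C4-N2 each drop to a single bond. N11-N1 and C3-N2 each rise to a double bond.

The two reaction energies told here are taken between the separate, relaxed molecules of the two sides, as the product side's energy less the reactant side's; energies, geometries and harmonic frequencies alike come from B3LYP-D3(BJ)/def2-SVP, gas phase; throughout this class two molecules become one. In electronic energy the reaction energy is -16.8 kcal/mol, with zero-point energy -12.5 kcal/mol: this step's correction comes to +4.3 kcal/mol. Zero-point energy is what vibrations hold even at absolute zero; two molecules end as one, so free motion has turned into further vibrations, and the product side holds more zero-point energy. For the 22,029 computed steps of whatever class in which two molecules become one, the largest with 28 non-hydrogen atoms, +4.5 kcal/mol is the median correction, and from +3.4 kcal/mol to +5.6 kcal/mol lie four in five; for a similar step of a class not counted here: add 4.5 kcal/mol to its electronic reaction energy; margin 1.1 kcal/mol. That margin comes from the classes counted, most of them cycloadditions, and holds less often outside them. For the 586 steps counted in this class alone the correction has a median of +4.1 kcal/mol and spans +3.6 kcal/mol to +4.6 kcal/mol in four cases of five; the step told here stands inside that range. With the class known, add 4.1 kcal/mol to a further step's electronic reaction energy to get the one with zero-point energy, with a margin of 0.5 kcal/mol (how far that range reaches from its median); what the margin covers is the correction's spread, not the error of a reaction energy. Here the rule by the count of molecules yields -12.3 kcal/mol and the calculation -12.5 kcal/mol: a gap of 0.2 kcal/mol, inside that rule's margin of 1.1 kcal/mol. The class's rule yields -16.8 kcal/mol plus 4.1 kcal/mol, that is -12.7 kcal/mol, and leaves 0.2 kcal/mol to the computed -12.5 kcal/mol: inside the class's margin of 0.5 kcal/mol; here the two rules come equally near.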